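Two molecules meet in `[H]/N=[CH:2]\[CH2:3]/[CH:6]=[N:7]/[H].C[C-:5]=[NH2+:9]>>[H]/N=[CH:2]\[CH:6]([NH2:7])[CH2:3]/[C:5](C)=[N:9]/[H]`. One is a chain with an imine group at each end of a central methylene group; the other is a small ylide, drawn with a methyl group on a formally negative carbon that is doubly bonded to a formally positive nitrogen carrying two hydrogens. Three bonds form, C3-C5, C6-C2 and N7-H9. Two bonds break, C3-C2 and N9-H9.

For the numbers at the starting side, at the reactant end of the path the two partners lie side by side in one complex.

Reactant end of the path, transition state, product end: in that order, the named atoms' IAO charges, at B3LYP-D3(BJ)/def2-SVP, in e: C5 -0.14, 0.02, 0.20; C3 -0.29, -0.19, -0.25; C2 0.05, -0.09, 0.04; C6 0.09, 0.03, -0.02; N7 -0.47, -0.60, -0.56; H9 0.27, 0.28, 0.25; N9 -0.32, -0.31, -0.44.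

C2 is the imine carbon that leaves the methylene carbon C3 and ends up attached to C6, the carbon of the other imine group. In the calculation, at the transition state C2 is more negative than at the reactant end of the path, by 0.14 e, and than at the product end, by 0.13 e.

N7 is the nitrogen of the imine group at C6, and it becomes the amino nitrogen of the product. By the computed charges, the two largest shifts toward negative charge among the named atoms on the way to the transition state are C2's and N7's: 0.14 e and 0.13 e.

C5 is the ylide carbon, drawn with the negative formal charge and bearing the methyl group. Along the same stretch of the path, among the named atoms C5 has become more positive by 0.16 e on the way to the transition state, more than any other.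

The Wiberg bond orders (IAO basis, at B3LYP-D3(BJ)/def2-SVP) of the bonds that change, again at the reactant end of the path, the transition state and the product end: C3-C5 0.00, 0.39, 1.00; C6-C2 0.01, 0.26, 0.98; N7-H9 0.06, 0.15, 0.88; C3-C2 0.97, 0.28, 0.01; N9-H9 0.83, 0.74, 0.03; C6-N7 1.87, 1.50, 1.02.

C3-C2 joins the methylene group to one imine carbon, and N7-H9 is the new bond from nitrogen to the hydrogen that N9 held in the ylide. By the computed orders, of the bonds that form or break, C3-C2, which breaks, has come furthest at the transition state, 72% of its change in bond order, and N7-H9, which forms, least, 11%.

Reactant end of the path, transition state, product end: in that order, the sum of the Wiberg orders of the changing bonds that end at one atom: C2 (C6-C2 and C3-C2): 0.98, 0.54, 0.99, the transition state's the lowest of the three; N7 (N7-H9 and C6-N7): 1.93, 1.65, 1.90, the transition state's the lowest of the three.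

Of every 100 named atoms, in the steps computed for this set as this one was, that have two or more changing bonds and are more negative at the transition state than at either end of the path, the sum of these bonds' orders is lowest at the transition state, by 0.10 or more against both ends, in 95, neither lowest nor highest by that much in 5, and highest in 0; C2 is one of the 95 with the lowest sum at the transition state.

For this migration of the imine carbon C2 with its hydrogen transfer, the calculation finds a 54.1 kcal/mol barrier in electronic energy above the separated molecules at ωB97M-V/def2-TZVP//B3LYP-D3(BJ)/def2-SVP in the gas phase.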